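A: Seeing `Cn1c(N[C@@H]2C[C@H](c3ccccc3)C[N:6](C)C2)nc2c(c1=O)CCC2.C=C[CH2:9][Br:3]>>C=C[CH2:9][N@+:6]1(C)C[C@H](Nc2nc3c(c(=O)n2C)CCC3)C[C@H](c2ccccc2)C1.[Br-:3]`, the forecaster thought of the lone pair of N6 attacking C9 from the back, with bromide leaving from the opposite side. The source is the neural network potential OrbMol v2.
B: What is drawn, then?
A: Read left to right, it is an SN2 attack on an alkyl halide by a tertiary amine. N6-C9 forms and C9-Br3 breaks. N6 carries a methyl group in the drawn substrate, and C9 is the methylene carbon beside the vinyl group.
B: What look did the forecaster expect at the transition state?
A: The forecaster reasoned that two neutral molecules would become an ion pair. It pictured a late and strongly polarised transition state, with bromide carrying much negative charge and N6 taking on positive charge.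
B: And how high would the climb be?
A: The forecaster judged bromide to be a good leaving group. It thought the vinyl group would ease the carbon at C9 through overlap of its pi system. It also expected the large, polarisable substrate to help with the charge separation.
B: Would that be the whole cost?
A: It reasoned that a free-energy cost for bringing two separated molecules together should come on top of the electronic barrier.
B: And the two lengths?
A: The forecaster expected C9-Br3 to be stretched well beyond its normal length. It expected N6-C9 to stay longer than in the product but to be well developed, since it pictured the transition state as late.
B: Then to the calculation. How high is the barrier?
A: The measure is free energy (Grimme, 1 atm) in the gas phase, the zero the separated molecules, unless said otherwise. The step carries a 92.7 kcal/mol reaction energy between the separate, relaxed molecules of the two sides. Only one starting conformer was followed. For the climb itself the calculation gives a barrier that comes to 35.9 kcal/mol. The blind forecast of 24.0 kcal/mol for the barrier turned out 11.9 kcal/mol too low.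
B: What does the saddle point look like?
A: GFN2-xTB supplied the Wiberg bond orders and the charges. The allyl bromide carries a C9-Br3 distance of 1.96 Å at the reactant end of the path. The saddle point shows a C9-Br3 distance of 2.58 Å at the transition state. The forecast of 2.50 Å for C9-Br3 turned out 0.08 Å too short, which counts as a hit. The optimised structure also has a C9-Br3 bond order of 0.43.
B: And the bond to nitrogen?
A: The product has an N6-C9 distance of 1.52 Å at the product end of the path. The calculated saddle point pairs an N6-C9 bond order of 0.36 at the transition state with an N6-C9 distance of 1.96 Å. The forecast of 2.08 Å for N6-C9 turned out 0.12 Å too long, which counts as a hit. The potential was trained on ωB97M-V/def2-TZVPD. The uphill reaction energy belongs to the gas phase, where nothing solvates the ions that form; in a polar solvent such an alkylation as a rule runs downhill.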